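A: `C/[C:11](N[C:4](O)=[O:5])=[CH:8]/N>>C[C@:11]12N[C@@:4]1(O)[O:5][C@H:8]2N` is the first reaction. C4-C11 forms and C8-O5 forms. Every bond of the starting molecule is still drawn in the product.
B: Name the groups around C4 and C11.
A: The starting molecule, `C/[C:11](N[C:4](O)=[O:5])=[CH:8]/N`, is a carbamic acid. C4 is its carbonyl carbon and O5 the carbonyl oxygen. C4 also carries a hydroxyl group and the nitrogen. The same nitrogen sits on C11, one end of a carbon-carbon double bond. C11 holds a methyl group besides. C8 is the other alkene end, with one hydrogen and an amino group.
B: Say what becomes of C11-C8 and of C4-O5.
A: C11-C8 drops to a single bond, and C4-O5 drops to a single bond. The four atoms C4, O5, C8 and C11 end up joined in a cycle. At the saddle point the reacting atoms form a ring of four atoms.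
B: Go through the product at C4, C11 and C8.
A: In `C[C@:11]12N[C@@:4]1(O)[O:5][C@H:8]2N` C4 holds four single bonds: to the nitrogen, to the hydroxyl oxygen, to O5 and to C11. C11 is bound to the methyl carbon, the nitrogen, C4 and C8. C8 carries O5, the amino group, its hydrogen and C11. The product has two fused rings: one of four atoms that holds an oxygen, and one of three atoms that holds the nitrogen. The hydroxyl, methyl and amino groups ride along unchanged.
B: And the drawing with the hydrogen on the move?
A: `C[n:13]1[cH:10]c[cH:3][c:1]1O>>C[N:13]1[CH+:10]C=[C-:3][C@@H:1]1O` is the second reaction. C1-H3 forms and C3-H3 breaks.
B: Describe the ring that holds C1 and C3.
A: The starting molecule, `C[n:13]1[cH:10]c[cH:3][c:1]1O`, is a pyrrole, a ring of five atoms. N13 carries a methyl group. C1, next to N13, carries a hydroxyl group, and C3 is the other ring neighbour of C1. C10 is the ring carbon on the other side of N13, with one hydrogen. H3 starts on C3 and ends on C1, the adjacent carbon.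
B: Read me the product at C1, C3 and C10.
A: In `C[N:13]1[CH+:10]C=[C-:3][C@@H:1]1O` C1 has four single bonds: to N13, to C3, to the hydroxyl oxygen and to the former H3. C3 is left with no hydrogen and is drawn with a negative formal charge. C10 keeps its hydrogen and is drawn with a positive formal charge. The ring of five atoms is still closed. At the saddle point three of the five named atoms form a ring, and a bond that changes lies outside it.
B: Set the two hydroxyl-bearing carbons side by side.
A: In each drawing the carbon that receives a new bond carries a hydroxyl group and has a nitrogen neighbour, and each product is drawn with a stereocentre at that carbon. The ring closure builds two rings from an open chain, and its product is drawn free of formal charges. The hydrogen shift keeps the ring it began with, and its product is drawn with two formal charges. The carbamic acid holds two oxygens and two nitrogens, the pyrrole one of each.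
B: Which atoms take part at the changing bonds, and how many molecules?
A: Read off the named atoms, in the second reaction a hydrogen is among the atoms whose bonds form or break, in the first reaction none is; both start from one molecule and end as one. The level is ωB97M-V/def2-TZVP on geometries from B3LYP-D3(BJ)/def2-SVP in the gas phase throughout; each barrier is counted from the minimum at the reactant end of the path. Temperature 298.15 K; zero-point and thermal terms from a frequency calculation at B3LYP-D3(BJ)/def2-SVP. From electronic energy to free energy, the first reaction's barrier in kcal/mol reads 73.3 (electronic energy), 71.2 (zero-point energy added), 70.8 (enthalpy), 72.0 (free energy, harmonic, 1 atm), 71.8 (free energy, low modes after Grimme, 1 M). The second reaction's barrier in kcal/mol: electronic energy 70.9; with zero-point energy 68.2; enthalpy 68.0; free energy (harmonic, 1 atm) 68.3; free energy (low modes after Grimme, 1 M) 68.4. A move of the standard state from 1 atm to 1 M changes neither free-energy barrier: one species goes in and one saddle point comes out in each reaction. What is left of the last step once the standard state is set aside, about -0.2 in the first reaction and about 0.0 kcal/mol in the second, is the low modes' treatment after Grimme. For the ring closure and the hydrogen shift, zero-point energy shifts the second reaction's barrier by -2.7 and the first reaction's by -2.1 kcal/mol; 0.6 kcal/mol lies between the two steps, and the lower one is the second reaction's.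
B: Count the bonds to hydrogen off the drawings.
A: The carbamic acid has eight: three in the methyl group, one on the alkene carbon, two in the amino group, one on the carbamate nitrogen, one in the hydroxyl group. The pyrrole has seven: three in the methyl group, three on ring carbons, one in the hydroxyl group. In the computed spectra, above 2,500 cm-1 the first reaction has eight modes in the reactant and eight at the saddle point, the second seven and six; in both the first count equals the number of bonds to hydrogen atoms.
B: C3-H3 breaks in the second reaction. Separate the bonds to hydrogen from everything else.
A: Separated in the calculation, the modes above 2,500 cm-1 move the first reaction's barrier by 0.0 and the second's by -4.8 kcal/mol: the second reaction's part is the lower by 4.8 kcal/mol; all other modes together move the first's by -2.1 and the second's by +2.1 kcal/mol. As in 79 of 100 pairs of this kind, the reaction with a hydrogen among the atoms whose bonds form or break has the lower zero-point step. The modes above 2,500 cm-1 are the stretches of the bonds to hydrogen; in the second reaction the hydrogen whose bond breaks has no such stretch at the saddle point, and that stretch's zero-point energy comes off the barrier.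
B: Turn next to the closure at the carbonyl group.
A: Among the 2,894 reactions from one molecule with no hydrogen among the atoms whose bonds form or break, whose changing bonds close a ring of four, the zero-point step has a median of -1.9 and its first and last tenth at -3.3 and -0.8 kcal/mol: the first reaction's, -2.1 kcal/mol, lies between these two tenths. For the shift of H3 from carbon to carbon, the second reaction's zero-point step, -2.7 kcal/mol, lies at the last tenth of the 830 reactions from one molecule, where a hydrogen goes from carbon to carbon: median -3.7, first and last tenth -5.2 and -2.7 kcal/mol.
B: Close with the carbonyl closure against the shift of the hydrogen.
A: Ring closure against hydrogen shift, the first reaction's barrier less the second's is +2.4 kcal/mol in electronic energy and +3.4 kcal/mol in free energy (low modes after Grimme, 1 M): the gap moves by no more than 1.0 kcal/mol.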